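Take nothing on trust, not even the drawing, and begin at the reactant end of the path, with the two molecules as they stand there. The reaction as drawn is `[CH:5]#[N+:9][S-:7].CC(C)C(=O)[CH:1]=[CH2:4]>>CC(C)C(=O)[C@@H:1]1[S:7][N:9]=[CH:5][CH2:4]1`. As drawn, from left to right, this step is a 1,3-dipolar cycloaddition of a nitrile sulfide to an alkene.

Read the left-hand side atom by atom. In `[CH:5]#[N+:9][S-:7]` a chain of three atoms runs C5, N9, S7: C5 carries one hydrogen and a triple bond to N9, N9 bears the formal plus charge, and S7 bears the formal minus charge at the far end of the chain. In `CC(C)C(=O)[CH:1]=[CH2:4]` a terminal methylene, C4, is doubly bonded to C1, and C1 carries a carbonyl group whose other side is an isopropyl group.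

Now the right-hand side, `CC(C)C(=O)[C@@H:1]1[S:7][N:9]=[CH:5][CH2:4]1`. Here C5 is bonded to C4 and S7 is bonded to C1, so two bonds form: C5-C4 and S7-C1. C4-C1 drops to a single bond. C5-N9, triple on the left, is drawn double on the right. The drawn product holds a five-membered ring of one sulfur, one nitrogen and three carbon atoms. The carbonyl group and the isopropyl group are drawn alike on both sides.

A drawing fixes the two ends and says nothing of the path between them, so every height and every distance has to come from the calculation. Barriers are counted from the complex of the two partners; unless something else is named they are given in electronic energy, in the gas phase, at B3LYP-D3(BJ)/def2-SVP. By bond order is meant the Wiberg bond order in the IAO basis.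

Start with the atoms that must meet: how far apart do C5 and C4 stand, and S7 and C1, at the near end of the stretch? At 2% of the stretch of the path in which the bonds change the electronic energy at B3LYP-D3(BJ)/def2-SVP in the gas phase is 3.9 kcal/mol above the complex of the two partners, with C5-C4 at 2.67 Å (bond order 0.06), S7-C1 at 3.09 Å (0.05).

Where, then, does the transition state lie? The transition state comes at 25% of the stretch of the path in which the bonds change. Judged by how far the bond changes have come, the transition state is early. Its shape is s-cis: the oxygen of the carbonyl group on C1 stands on the same side of its bond to C1 as the double bond C4-C1.

How high is that transition state? The calculation gives a barrier in electronic energy above the complex of the two partners at B3LYP-D3(BJ)/def2-SVP in the gas phase that comes to 6.7 kcal/mol, and beside it stands a barrier in electronic energy above the complex of the two partners at ωB97M-V/def2-TZVP//B3LYP-D3(BJ)/def2-SVP in the gas phase that comes to 10.4 kcal/mol. Along the path the bonds change in one stage.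

And what do C5-C4 and S7-C1 show further on, once the transition state is behind them? At 75% of the stretch of the path in which the bonds change the electronic energy at B3LYP-D3(BJ)/def2-SVP in the gas phase is 19.9 kcal/mol below the complex of the two partners, with C5-C4 at 1.54 Å (bond order 0.95), S7-C1 at 2.44 Å (0.65). At 75% of that stretch the path is not yet at its end: the energy there lies 19.5 kcal/mol above the minimum at the product end of the path. The calculation finds a reaction energy in electronic energy between the minima at the two ends of the path at B3LYP-D3(BJ)/def2-SVP in the gas phase that comes to -39.4 kcal/mol. This step's reaction energy is better taken from ωB97M-V/def2-TZVP, which on the same geometries gives -47.5 kcal/mol.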